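`C/[N+:5]([O-:6])=[CH:1]/c1ccccc1F.c1cc([C:7]#[CH:3])co1`

Two bonds to make, C1-C7 and O6-C3, and none to break outright, in this step: `C/[N+:5]([O-:6])=[CH:1]/c1ccccc1F.c1cc([C:7]#[CH:3])co1>>C[N:5]1[O:6][CH:3]=[C:7](c2ccoc2)[C@@H:1]1c1ccccc1F`. As drawn, from left to right, this step is a 1,3-dipolar cycloaddition of a nitrone to an alkyne.

Reading the drawing: C1 carries the fluorophenyl ring and is double-bonded to N5, which holds the methyl group and O6. C7 and C3 are the alkyne carbons; C7 carries the furan ring and C3 a hydrogen. C1-N5 drops to a single bond. C7-C3 is drawn triple on the left and double on the right. N5, O6, C3, C7 and C1 end up as a ring of five atoms in the product.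

There is one saddle point here, but how high is its barrier? Which kind of energy is being quoted, and counted from where?

Convention for these notes: what follows is electronic energy at ωB97M-V/def2-TZVP on geometries from B3LYP-D3(BJ)/def2-SVP in the gas phase, with each barrier counted from the separated molecules, wherever nothing else is named. The saddle point stands at a barrier of 16.1 kcal/mol at ωB97M-V/def2-TZVP//B3LYP-D3(BJ)/def2-SVP in the gas phase, in electronic energy, above the separated molecules.

Now the kinds of energy, one at a time. Zero-point energy comes in with a barrier of 16.8 kcal/mol at ωB97M-V/def2-TZVP//B3LYP-D3(BJ)/def2-SVP in the gas phase, in electronic energy with zero-point energy, above the separated molecules. The enthalpy of activation is the enthalpy of the saddle point minus that of the starting molecules, with vibrational and thermal energy and the pressure-volume term included alongside the electronic energy. For this step the calculation has a barrier of 16.5 kcal/mol at ωB97M-V/def2-TZVP//B3LYP-D3(BJ)/def2-SVP in the gas phase, in enthalpy, above the separated molecules.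

Free energy is the next kind, and the harmonic treatment comes with a barrier of 29.5 kcal/mol at ωB97M-V/def2-TZVP//B3LYP-D3(BJ)/def2-SVP in the gas phase, in free energy (harmonic, 1 atm), above the separated molecules. As a shift, the barrier, counted from the separated molecules, rises by 13.4 kcal/mol when free energy (harmonic, 1 atm) takes the place of electronic energy at B3LYP-D3(BJ)/def2-SVP in the gas phase. Swapping the treatment of low modes gives a barrier of 30.8 kcal/mol at ωB97M-V/def2-TZVP//B3LYP-D3(BJ)/def2-SVP in the gas phase, in free energy (low modes after Grimme, 1 atm), above the separated molecules.

The standard state is the last thing on this list. The harmonic treatment then comes to a barrier of 27.6 kcal/mol at ωB97M-V/def2-TZVP//B3LYP-D3(BJ)/def2-SVP in the gas phase, in free energy (harmonic, 1 M), above the separated molecules. The low-mode treatment comes to a barrier of 28.9 kcal/mol at ωB97M-V/def2-TZVP//B3LYP-D3(BJ)/def2-SVP in the gas phase, in free energy (low modes after Grimme, 1 M), above the separated molecules.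

All of that counts from the separated molecules. The two partners also form a complex, a minimum at the reactant end of the path. What does the barrier look like from there? Electronic energy from that minimum gives a barrier of 22.8 kcal/mol at ωB97M-V/def2-TZVP//B3LYP-D3(BJ)/def2-SVP in the gas phase, in electronic energy, above the complex of the two partners. The free-energy counterpart, with the low-mode treatment, is a barrier of 24.4 kcal/mol at ωB97M-V/def2-TZVP//B3LYP-D3(BJ)/def2-SVP in the gas phase, in free energy (low modes after Grimme, 1 atm), above the complex of the two partners.

How far apart do the two zeros lie? Counted from the complex of the two partners the barrier in electronic energy at B3LYP-D3(BJ)/def2-SVP in the gas phase is 8.8 kcal/mol higher than counted from the separated molecules. One caution: in a basis of this size each partner borrows the other's basis functions once the two are close, which lowers the complex and the transition state by a few kcal/mol against the separated molecules (basis-set superposition).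

Where does the step lead? The path ends on a -38.7 kcal/mol reaction energy at ωB97M-V/def2-TZVP//B3LYP-D3(BJ)/def2-SVP in the gas phase, in electronic energy, between the minima at the two ends of the path. The geometry method gives a -34.0 kcal/mol reaction energy at B3LYP-D3(BJ)/def2-SVP in the gas phase, in electronic energy, between the minima at the two ends of the path.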